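In `C[C:3](=O)[O:8]/[CH:7]=[CH:4]\[CH:2]=[N:5]\c1ccc(C#N)cc1>>C[C:3](=O)[N:5](c1ccc(C#N)cc1)/[CH:2]=[CH:4]\[CH:7]=[O:8]`, two bonds have to be made or broken outright: N5-C3 forms and O8-C3 breaks. The step drawn here, read from left to right, is a 1,5-shift of an acyl group from oxygen to nitrogen. The reactant `C[C:3](=O)[O:8]/[CH:7]=[CH:4]\[CH:2]=[N:5]\c1ccc(C#N)cc1` is an open chain whose backbone runs O8, C7, C4, C2, N5, with an acetyl group on the oxygen end. C3, the carbonyl carbon of that acetyl group, bears a methyl group and a doubly bonded oxygen, and its third neighbour is O8. These two substituents stay on C3 in the reactant and the product alike. O8 is the ester oxygen, bonded to C3 on one side and to C7 on the other. C7 carries one hydrogen and a double bond to C4. C4 carries one hydrogen and a single bond to C2. C2 carries one hydrogen and a double bond to N5, which makes the nitrogen end of the chain an imine. N5 holds a benzene ring as its other substituent, and that ring has a cyano group para to N5. Neither the ring nor the cyano group contains a bond that changes. Along the backbone, four bonds change their drawn order: C2-C4 rises to a double bond, C7-O8 rises to a double bond, N5-C2 drops to a single bond and C4-C7 drops to a single bond. In the product `C[C:3](=O)[N:5](/[CH:2]=[CH:4]\[CH:7]=[O:8])c1ccc(C#N)cc1`, N5 is an amide nitrogen bearing the acetyl group, the cyanophenyl ring and C2, and C7 is an aldehyde carbon bearing O8 as its carbonyl oxygen. Electronic energies in the gas phase, barriers from the reactant at its lowest located minimum; both levels on geometries from B3LYP-D3(BJ)/def2-SVP. Between B3LYP-D3(BJ)/def2-SVP and ωB97M-V/def2-TZVP this step's barrier moves by +3.0 kcal/mol: from 14.0 kcal/mol to 17.0 kcal/mol. Eight of ten of the 96 steps of its class computed alike show a move between +1.2 kcal/mol and +3.1 kcal/mol, with a median of +2.3 kcal/mol: this step lies inside that span. A next step of this class computed alike: its barrier at B3LYP-D3(BJ)/def2-SVP plus the class's median, give or take 1.1 kcal/mol, is what to expect at ωB97M-V/def2-TZVP: it held in eight of ten or more of these steps. On this step itself 14.0 kcal/mol with the median added gives 16.3 kcal/mol, 0.7 kcal/mol from the 17.0 kcal/mol at ωB97M-V/def2-TZVP: within that allowance; taken as it is, the barrier at B3LYP-D3(BJ)/def2-SVP misses that at ωB97M-V/def2-TZVP by 3.0 kcal/mol; this step is one of the 96 steps counted.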